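`CC[N+:7](=[CH2:9])[O-:2].O=C1OC[CH:8]=[CH:1]1`

Two bonds have to be made: C9-C1 forms, and O2-C8 forms. No bond is broken outright. The partners are `CC[N+:7](=[CH2:9])[O-:2]` and `O=C1OC[CH:8]=[CH:1]1`, and what they give is `CC[N:7]1[CH2:9][C@@H:1]2C(=O)OC[C@@H:8]2[O:2]1`.

What do the drawn structures say of the remaining reacting bonds? C9-N7 drops to a single bond, and C1-C8 drops to a single bond as well. In the starting molecule N7 bears a positive formal charge and O2 a negative one; in the product both atoms are drawn neutral.

What shape does the saddle point have? The reacting atoms C9, N7, O2, C8 and C1 form a ring of five atoms there, and the approach is exo.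

Where do the geometries come from, and how are the energies counted? For everything below, the level is B3LYP-D3(BJ)/def2-SVP in the gas phase and the energies are given in electronic energy, unless something else is named; a barrier is counted from the separated molecules. The saddle point and the minima on both sides were optimised at that level, and every other level named here is a single point on those structures.

How high is the barrier, and what does a change of level do to it? The shifts come before the barriers themselves.

What happens with the same basis set and the plain version of the geometry's own functional? Set against B3LYP-D3(BJ)/def2-SVP, B3LYP/def2-SVP//B3LYP-D3(BJ)/def2-SVP raises the barrier, counted from the separated molecules, by 7.4 kcal/mol, both in electronic energy in the gas phase.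

What happens when only the basis set is exchanged? Set against B3LYP-D3(BJ)/def2-SVP, B3LYP-D3(BJ)/6-31G(d)//B3LYP-D3(BJ)/def2-SVP moves the barrier, counted from the separated molecules, by 0.3 kcal/mol, which counts as about the same, both in electronic energy in the gas phase.

What of the next name in the row? Set against B3LYP-D3(BJ)/def2-SVP, M06-2X/6-311+G(d,p)//B3LYP-D3(BJ)/def2-SVP raises the barrier, counted from the separated molecules, by 2.9 kcal/mol, both in electronic energy in the gas phase.

Two levels remain, and they share one functional. With the first of its two basis sets, set against B3LYP-D3(BJ)/def2-SVP, ωB97X-D/6-311+G(d,p)//B3LYP-D3(BJ)/def2-SVP raises the barrier, counted from the separated molecules, by 4.7 kcal/mol, both in electronic energy in the gas phase. With the second, set against B3LYP-D3(BJ)/def2-SVP, ωB97X-D/def2-SVP//B3LYP-D3(BJ)/def2-SVP raises the barrier, counted from the separated molecules, by 1.7 kcal/mol, both in electronic energy in the gas phase.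

Which barriers stand behind these shifts? In the same order of levels, on the geometries optimised at B3LYP-D3(BJ)/def2-SVP, the saddle point's and those of the minima on both sides, the barrier in electronic energy above the separated molecules in the gas phase comes to 3.3 kcal/mol at B3LYP-D3(BJ)/def2-SVP, 10.7 kcal/mol at B3LYP/def2-SVP, 2.9 kcal/mol at B3LYP-D3(BJ)/6-31G(d), 6.2 kcal/mol at M06-2X/6-311+G(d,p), 8.0 kcal/mol at ωB97X-D/6-311+G(d,p) and 5.0 kcal/mol at ωB97X-D/def2-SVP.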